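Let us begin with what the forecaster could see: the drawn structures, the bonds that change, the level, the medium and what was asked. It could see no number of the calculation, and neither a geometry nor an energy. So we put on the board what it had in front of it, the step as drawn: `C[C:4](C)=[N+:6]=[N-:1].c1cc([C:8]#[CH:7])co1>>C[C:4]1(C)[N:6]=[N:1][CH:7]=[C:8]1c1ccoc1`.

The step drawn here, read from left to right, is a 1,3-dipolar cycloaddition of a diazo compound to an alkyne.

Partner A is `C[C:4](C)=[N+:6]=[N-:1]`, which bears N1, C4 and N6, and partner B is `[CH:7]#[C:8]c1ccoc1`, which bears C7 and C8.

Let us read the drawing slowly. C4 carries two methyl groups and is doubly bonded to N6, which bears the formal positive charge, and the terminal N1 bears the formal negative charge. On the other side, C8 carries the furan ring and C7 is the terminal carbon with its one hydrogen. The two bonds that form are C4-C8 and N1-C7, and they close a five-membered ring made of C4, N6, N1, C7 and C8. As drawn, C4-N6 drops to a single bond and C8-C7 drops to a double bond.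

Now the reasoning from those structures alone. The forecaster reasoned that the two methyl groups would raise the electron density on C4. C4 should then be the nucleophilic end of the dipole, and C4-C8 should be the more advanced of the two forming bonds. The forecaster also judged that joining the dimethyl carbon to the carbon bearing the furan ring would push the barrier up. It reasoned that trading two pi bonds for two sigma bonds should release a great deal of energy; that should place the transition state early, with both forming bonds still long. The forecaster guessed one figure for each forming bond and one for the barrier above the complex.

We turn to the calculation, and to geometry before anything else. The optimised saddle point has C4-C8 measuring 2.35 Å at the transition state.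

The forecast of 2.25 Å for C4-C8 came out 0.10 Å too short, which counts as a hit.

At the other end of the forming ring stands N1-C7 measuring 2.21 Å.

The forecast of 2.55 Å for N1-C7 came out 0.34 Å too long.

For scale, we write beside these C4-C8 measuring 1.51 Å at the product end of the path and N1-C7 measuring 1.42 Å.

Distances alone leave us unsure how much bonding is there, so we want a second measure. By bond order is meant the Wiberg bond order in the IAO basis, by charge the IAO charge, at B3LYP-D3(BJ)/def2-SVP. The saddle point has a bond order of 0.25 for C4-C8 at the transition state and a bond order of 0.30 for N1-C7. The same structure also has a bond order of 1.29 for C4-N6, a bond order of 2.51 for C8-C7 and a bond order of 2.25 for N6-N1.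

So how far along the way do the new bonds stand? C4-C8 has covered 25% of the way to its product bond order, and N1-C7 has covered 26% of the way to its product bond order. On average the two forming bonds stand at 26% of their change in bond order.

The blind forecast that the transition state would be early holds: this is an early transition state.

Let us compare the two new bonds with each other. N1-C7 and C4-C8 are about equally far along at the transition state, and the saddle point carries a synchronicity of 0.99 at the transition state. The path has a single stage.

Which way does charge go between the partners? Partner A has given up 0.13 e of charge at the transition state, and partner B has taken up 0.13 e of charge at the transition state. The frontier orbitals go up next to that. Partner A has the HOMO of partner A at -5.4 eV at B3LYP-D3(BJ)/def2-SVP and the LUMO of partner A at -1.0 eV at B3LYP-D3(BJ)/def2-SVP. Partner B has the HOMO of partner B at -6.4 eV at B3LYP-D3(BJ)/def2-SVP and the LUMO of partner B at -0.5 eV at B3LYP-D3(BJ)/def2-SVP. The gap from the HOMO of partner B to the LUMO of partner A at B3LYP-D3(BJ)/def2-SVP, 5.3 eV, is larger than the gap from the HOMO of partner A to the LUMO of partner B at B3LYP-D3(BJ)/def2-SVP, 4.9 eV.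

Energies come next, and we fix the convention before writing any down. The setting, unless another is named: electronic energy, ωB97M-V/def2-TZVP//B3LYP-D3(BJ)/def2-SVP, the gas phase, with a barrier measured from the complex of the two partners. Across the whole step the calculation gives a reaction energy of -55.2 kcal/mol between the minima at the two ends of the path, in electronic energy at ωB97M-V/def2-TZVP//B3LYP-D3(BJ)/def2-SVP in the gas phase.

What does it cost each partner to reach its shape at the saddle point, and what comes back? The electronic distortion energy of partner B at B3LYP-D3(BJ)/def2-SVP in the gas phase, 10.4 kcal/mol, is smaller than that of partner A, 16.1 kcal/mol. Against these two stands an electronic interaction energy of -16.7 kcal/mol between the two distorted partners at the transition state at B3LYP-D3(BJ)/def2-SVP in the gas phase.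

What happens with a continuum around the pair? At B3LYP-D3(BJ)/def2-SVP, in electronic energy, a conductor-like polarizable continuum model of acetonitrile in place of the gas phase raises the barrier, counted from the separated molecules, by 1.6 kcal/mol. A second treatment of that medium gives a close companion: at B3LYP-D3(BJ)/def2-SVP, in electronic energy, the SMD (solvation model based on density) continuum model of acetonitrile in place of the gas phase raises the barrier, counted from the separated molecules, by 1.3 kcal/mol. One more continuum goes on the board: at B3LYP-D3(BJ)/def2-SVP, in electronic energy, a conductor-like polarizable continuum model of toluene in place of the gas phase moves the barrier, counted from the separated molecules, by 0.9 kcal/mol: the two values count as about the same.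

That leaves the height of the pass, counted from the complex of the partners.

On the geometries optimised at B3LYP-D3(BJ)/def2-SVP, the saddle point's and those of the minima on both sides, the barrier in electronic energy above the complex of the two partners in the gas phase comes to 15.7 kcal/mol at B3LYP-D3(BJ)/def2-SVP, 16.6 kcal/mol at M06-2X/6-31G(d), 18.5 kcal/mol at M06-2X/def2-TZVP, 14.4 kcal/mol at PBE0-D3(BJ)/def2-SVP and 17.0 kcal/mol at ωB97M-V/def2-TZVP.

The blind forecast of 15.0 kcal/mol for the barrier in electronic energy above the complex of the two partners at ωB97M-V/def2-TZVP//B3LYP-D3(BJ)/def2-SVP in the gas phase came out 2.0 kcal/mol too low, which counts as a hit.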